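Picture what the forecaster had on the desk: the drawn reactant `[H]/N=[CH:7]\[CH2:8][C@@H:9](N)[NH:6]O`, the two drawn products `N[CH:9]=[CH2:8]` and `[H]/N=[CH:7]\[NH:6]O`, and the list of bonds that change. What was missing? Every number of the calculation: no geometry, no energy, no frequency.

Read the structures yourself for a moment. N6 bears a hydroxyl group and is bonded to C9, which also bears an amino group. C9 is joined to the methylene carbon C8, and C8 to the imine carbon C7. In this step N6-C7 forms, while C8-C7 breaks and C9-N6 breaks. The molecule falls into two fragments, and in one of them C9-C8 rises to a double bond. The reacting atoms N6, C7, C8 and C9 form a ring of four at the transition state.

How did the reasoning go from there? The forecaster reasoned that an exchange of bonds through so small a ring should carry a high intrinsic cost. It reasoned further that the substituents should bring this cost down. The lone pair on N6 was expected to attack C7, and the imine nitrogen was expected to take up the incoming electron density. The amino group on C9 was expected to support that carbon as N6 departs. From this the forecaster concluded that the barrier should lie well under that of a plain hydrocarbon analogue. The forecaster pictured one rather synchronous saddle point, and it thought that both breaking bonds would be stretched to about the same degree there. Its place on the way from reactant to products was guessed to be central.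

Now to the optimised structures, bond by bond. Start with the carbon-carbon bond, where the computed geometry has C8-C7 at 1.50 Å at the reactant end of the path and C8-C7 at 1.63 Å at the transition state. The forecast of 2.05 Å for C8-C7 was 0.42 Å too long. What about the bond that lets N6 go? Here you find C9-N6 at 1.47 Å at the reactant end of the path and C9-N6 at 2.07 Å at the transition state. On this distance, the forecast of 2.00 Å for C9-N6 was 0.07 Å too short, which counts as a hit. The new bond shows N6-C7 at 1.55 Å.

How high is the saddle point? A convention comes before the answer: energies are given in electronic energy at ωB97M-V/def2-TZVP//B3LYP-D3(BJ)/def2-SVP in the gas phase, unless something else is named, and a barrier is counted from the minimum at the reactant end of the path. The climb comes out as a barrier of 60.5 kcal/mol in electronic energy above the minimum at the reactant end of the path at ωB97M-V/def2-TZVP//B3LYP-D3(BJ)/def2-SVP in the gas phase. The blind forecast of 41.0 kcal/mol for the barrier in electronic energy above the minimum at the reactant end of the path at ωB97M-V/def2-TZVP//B3LYP-D3(BJ)/def2-SVP in the gas phase was 19.5 kcal/mol too low.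

One question is left: how far along is each bond at the top? A word on terms: by bond order is meant the Wiberg bond order in the IAO basis, by charge the IAO charge, at B3LYP-D3(BJ)/def2-SVP. N6-C7 stands at 71% of its change in bond order at the transition state, and C9-N6 stands at 62% of its change in bond order. C8-C7 stands at 21% of its change in bond order. With C8-C7 lagging behind C9-N6, the saddle point is less synchronous, and the breaking bonds less evenly stretched, than the forecaster pictured. On average the three forming and breaking bonds stand at 51% of their change in bond order. As for where that puts the top of the path, the blind forecast that the transition state would be central holds: the saddle point is central.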